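How high is the barrier of this step, `c1c(OC[C@H](Oc2[cH:8][cH:5]n(-c3ccc(cc3)Cl)c(=O)c2)C)cccc1.[CH3:1]>>c1cccc(c1)OC[C@H](OC1=CC(=O)N([CH:5][C@H:8]1[CH3:1])c1ccc(cc1)Cl)C`? What happens here is an addition of a small carbon radical to a carbon of a six-membered aromatic ring.

Read the structures with me. Where does the methyl radical attach? At C8, the ring carbon that carries one hydrogen and sits between C5 and the carbon bearing the ether oxygen. One bond forms, C8-C1, and no bond breaks. C8-C5 becomes a single bond. What do you see at C5? In the product it carries one hydrogen and the unpaired electron, and it is bonded to the ring nitrogen, which bears the chlorophenyl group. The ring carbonyl sits on the other side of that nitrogen. C8 in the product holds a hydrogen and the new methyl group, and it is drawn as a stereocentre.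

Two questions come next. How long is the forming bond at the saddle point? And how far has the ring bond C8-C5 moved from its length in the reactant?

The forming bond appears as C8-C1 at 2.20 Å in the transition state, with C8-C1 measuring 1.54 Å in the path's last minimum. For the ring bond, you see C8-C5 at 1.35 Å at the path's start, C8-C5 at 1.37 Å at the transition state and C8-C5 at 1.49 Å at the end of the path.

Now a word on the energies: the zero is the isolated molecules, with gas-phase electronic energy. The source of structures and energies is a neural network potential named OrbMol v2.

How high, then, is the barrier? This step has an 8.1 kcal/mol barrier. And the product side? There you find a -20.1 kcal/mol reaction energy, between the isolated, relaxed molecules of both sides. One starting conformer lies behind the barrier. The potential was built to copy ωB97M-V with def2-TZVPD. A fit to DFT on similar steps raised the energy of the separated reactants by four tenths of a kcal/mol.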